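The groups on and next to the reacting atoms can be read straight from the drawn step, `c1coc([C@@H:5]([CH:7]=[CH2:1])[O:6][C:4]#[N:9])n1>>c1coc(/[CH:5]=[CH:7]/[CH2:1][N:9]=[C:4]=[O:6])n1`. As drawn, from left to right, this step is a [3,3]-sigmatropic rearrangement of an allylic cyanate or thiocyanate to an isocyanate or isothiocyanate.

The reactant gathers its substituents on one carbon. C5 is a stereocentre and bears a hydrogen, an oxazole ring, a vinyl group and the cyanate oxygen O6. The oxazole is a five-membered ring, joined to C5 through the ring carbon that stands between the ring oxygen and the ring nitrogen, and its atoms take no part in the bonds that change. The vinyl group consists of C7, which bears one hydrogen, and the terminal carbon C1, which bears two, with a double bond between them. O6 is bonded to C5 and to C4. C4 carries no hydrogen and is joined by a triple bond to N9, the terminal atom of the cyanate group. The reacting atoms thus make up an open chain, C1, C7, C5, O6, C4, N9, whose two ends, C1 and N9, are unbonded in the reactant.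

Between the drawn structures, one bond forms, N9-C1, and one breaks, O6-C5. Four others change their order: C4-O6 rises to a double bond, C5-C7 rises to a double bond, N9-C4 drops to a double bond, and C7-C1 drops to a single bond. At the saddle point the reacting atoms form a ring of six atoms. New in the product are the isocyanate group on the methylene carbon C1 and a trans alkene that links the oxazole ring to that carbon; C5 is a stereocentre no longer.

Barriers from the reactant at its lowest located minimum, in electronic energy, in the gas phase, on geometries optimised at B3LYP-D3(BJ)/def2-SVP. At M06-2X/def2-TZVP this step's barrier is 15.8 kcal/mol, at ωB97M-V/def2-TZVP 14.6 kcal/mol: a move by -1.2 kcal/mol. Of its class 165 steps are computed alike: for them that move has a median of -2.2 kcal/mol, and eight of ten lie between -2.8 kcal/mol and -1.1 kcal/mol: this step lies inside that span. What to allow for on a next step of this class computed alike: 1.1 kcal/mol around the barrier at M06-2X/def2-TZVP with the class's median added, as in eight of ten or more of these steps. On this step itself 15.8 kcal/mol with the median added gives 13.6 kcal/mol, 1.0 kcal/mol from the 14.6 kcal/mol at ωB97M-V/def2-TZVP: within that allowance.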